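`CC[N:3]([SiH3:4])[C:6](C)=[O:7]>>CC/[N:3]=[C:6](\C)[O:7][SiH3:4]`

`C[C:6](=[O:7])[N:3](c1cccc(Cl)c1)[SiH3:4]>>C/[C:6]([O:7][SiH3:4])=[N:3]\c1cccc(Cl)c1`

The two reactions shown share their class: either one, taken from left to right as drawn, is a 1,3-shift of a silyl group from nitrogen to oxygen.

Same in both, and worth fixing in memory: one core of four labelled atoms, N3, Si4, C6 and O7, with a methyl group on C6. On the left-hand side of each reaction stands an amide with a silyl group on its nitrogen, N3. On the right-hand side stands a silyl imidate, with that silyl group on the oxygen, O7. Now the bonds, told once for both: the right-hand side has Si4-O7, which the left-hand side lacks, and Si4-N3 is lost. N3-C6 rises to a double bond, and C6-O7 drops to a single bond. The one group that is changed is the remaining group on N3: an ethyl group in the ethyl member, a 3-chlorophenyl group in the 3-chlorophenyl member. Keep its place straight: on both sides of each reaction it sits directly on N3, an atom whose bonds change. In the ethyl member its methylene carbon is the atom bonded to N3. In the 3-chlorophenyl member a ring carbon is bonded to N3, and the chlorine stands further off, two ring bonds away from that carbon.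

Right-hand side less left-hand side, taken between the reactant and the product, each at its lowest located minimum: that is either member's reaction energy; the same structures, those optimised in the gas phase, are used in both media; a difference of 1.0 kcal/mol or less is too close to call; above that, the lower reaction energy is the more negative or less positive one; the reaction energies compared are electronic ones, from the single level B3LYP-D3(BJ)/def2-SVP.

In the gas phase the ethyl member shows a reaction energy of 5.8 kcal/mol, the 3-chlorophenyl member one of 2.3 kcal/mol: the 3-chlorophenyl member is lower in reaction energy by 3.5 kcal/mol.

The reaction energies in a conductor-like polarizable continuum model of acetonitrile are 8.4 kcal/mol (the ethyl member) and 4.4 kcal/mol (the 3-chlorophenyl member); the difference comes to 4.0 kcal/mol, and the lower value belongs to the 3-chlorophenyl member.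

On paper, the 3-chlorophenyl member's reaction forwards and the ethyl member's backwards add up to an exchange, whose energy is the 3-chlorophenyl member's reaction energy less the ethyl member's.

The step from the gas phase to the conductor-like model of acetonitrile changes the reaction energy of the ethyl member by +2.6 kcal/mol and that of the 3-chlorophenyl member by +2.1 kcal/mol; the difference between the two changes by 0.5 kcal/mol, from -3.5 kcal/mol to -4.0 kcal/mol.

From 160 reactions of this class 216 pairs were formed and counted: one reaction energy shifts by 2.0 kcal/mol and a pair's difference by 0.4 kcal/mol (median sizes); in eight pairs out of ten the difference changes by 0.6 kcal/mol at most; of 95 pairs with a lower member in the gas phase, that member is still the lower in the conductor-like model of acetonitrile in 68, the other one in none, and the call is too close in 27; this pair is one of the pairs counted for the class.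

On a further pair from this class, take the difference in the conductor-like model of acetonitrile to be its value in the gas phase: within 0.6 kcal/mol of that value eight times out of ten; the lower member stays the lower in 68 of 95 pairs that can be ranked; a difference changes by 0.4 kcal/mol in the median, a reaction energy on its own shifts by 2.0 kcal/mol: at least twice as much; what is measured is the change of medium, not the error of the continuum model.

Held against that rule, this pair's difference changes by 0.5 kcal/mol, within the rule's 0.6 kcal/mol; in the gas phase as in the conductor-like model of acetonitrile, the lower reaction energy belongs to the 3-chlorophenyl member.

How often such an estimate holds was counted on some computed cases of the class; for further cases it may hold less often.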